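`CO[C:5]1=[CH:3][CH:7]=[CH:9]C1.O=C/[CH:4]=[CH:6]/Cl`

The bonds change within a ring of six atoms at the saddle point: C5, C3, C7 and C9 of the diene `CO[C:5]1=[CH:3][CH:7]=[CH:9]C1` and C4 and C6 of the alkene `O=C/[CH:4]=[CH:6]/Cl`. In the diene, C5 carries the methoxy group and is double-bonded to C3, while C7 is double-bonded to C9; a methylene group links C9 and C5 in a five-membered carbocycle. In the alkene, C4 carries the formyl group and C6 the chlorine atom, on opposite sides of the double bond. The product `CO[C@@:5]12C[C@@H:9]([CH:7]=[CH:3]1)[C@@H:4](C=O)[C@@H:6]2Cl` shows what has to happen. C5-C6 forms and C9-C4 forms, so the methoxy-bearing carbon ends up bonded to the chlorine-bearing carbon, and the formyl-bearing carbon to the unsubstituted end of the diene. C5-C3 drops to a single bond, C7-C9 drops to a single bond and C6-C4 drops to a single bond, while C3-C7 rises to a double bond. The methylene group becomes the one-carbon bridge of a bicyclic skeleton. The saddle point located for this step is endo, with the diene s-cis as its ring demands.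

The saddle point and the minima on both sides were optimised at B3LYP-D3(BJ)/def2-SVP in the gas phase; every other level enters as a single point on those structures. How high is the barrier at the geometry's own level, and how does the number read at the other levels? As a convention, energies are given in electronic energy at B3LYP-D3(BJ)/def2-SVP in the gas phase, unless something else is named, and a barrier is counted from the separated molecules. The approach of the two molecules to the saddle point costs a barrier of 9.0 kcal/mol in electronic energy above the separated molecules at B3LYP-D3(BJ)/def2-SVP in the gas phase. The closure of the two bonds comes with a reaction energy of -22.8 kcal/mol in electronic energy between the separate, relaxed molecules of the two sides at B3LYP-D3(BJ)/def2-SVP in the gas phase.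

What does the related level without the added term, and with another basis set, give? The single points yield a barrier of 20.7 kcal/mol in electronic energy above the separated molecules at B3LYP/6-31G(d)//B3LYP-D3(BJ)/def2-SVP in the gas phase. For the step as a whole they yield a reaction energy of -12.4 kcal/mol in electronic energy between the separate, relaxed molecules of the two sides at B3LYP/6-31G(d)//B3LYP-D3(BJ)/def2-SVP in the gas phase. As for the difference, set against B3LYP-D3(BJ)/def2-SVP, B3LYP/6-31G(d)//B3LYP-D3(BJ)/def2-SVP raises the barrier, counted from the separated molecules, by 11.7 kcal/mol, both in electronic energy in the gas phase.

Next comes the third level of the set. Here the computed values are a barrier of 11.7 kcal/mol in electronic energy above the separated molecules at M06-2X/6-311+G(d,p)//B3LYP-D3(BJ)/def2-SVP in the gas phase and a reaction energy of -26.4 kcal/mol in electronic energy between the separate, relaxed molecules of the two sides at M06-2X/6-311+G(d,p)//B3LYP-D3(BJ)/def2-SVP in the gas phase. Set against B3LYP-D3(BJ)/def2-SVP, M06-2X/6-311+G(d,p)//B3LYP-D3(BJ)/def2-SVP raises the barrier, counted from the separated molecules, by 2.7 kcal/mol, both in electronic energy in the gas phase.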